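You begin with what the drawing puts on and next to the reacting atoms: `CC(C)[N+:2]([B-:7](Cl)(Cl)[CH2:9][CH:5]=[CH2:1])=[CH2:4]>>CC(C)[N:2]([B:7](Cl)Cl)[CH2:4][CH2:1][CH:5]=[CH2:9]`. The step drawn here, read from left to right, is a transfer of the allyl group from boron to the imine carbon within the adduct of an allylborane with an imine, over a ring of six, giving an aminoborane. What sits on boron in the reactant? B7 carries two chlorines, the nitrogen N2 and the methylene carbon C9, and it bears the formal negative charge. And what sits on nitrogen? N2 bears the formal positive charge and carries an isopropyl group, B7 and a double bond to C4, a methylene end with two hydrogens. From C9 you can follow the allyl chain through C5 to the terminal methylene C1, with the double bond drawn between C5 and C1. Which bonds change? C1-C4 forms and C9-B7 breaks. C1-C5 drops to a single bond, C5-C9 rises to a double bond, and N2-C4 drops to a single bond. What do you find in the product? B7 has three neighbours, and neither B7 nor N2 bears a formal charge. No structure was relaxed in a solvent model: each such model acts on the gas-phase geometries as they are; all barriers rest on electronic energies from B3LYP-D3(BJ)/def2-SVP; barriers are heights above the reactant at its lowest located minimum. The path computed for this step runs through the boat saddle point. This step has a barrier of 15.5 kcal/mol in the gas phase and one of 17.9 kcal/mol in a conductor-like polarizable continuum model of toluene; that makes a shift of +2.4 kcal/mol. With 81 steps of this class counted, the same change of medium shifts the barrier by +1.2 kcal/mol in the median, and by +0.5 kcal/mol to +1.8 kcal/mol in eight of ten; this step is one of the counted; it lies above that span. With a further step of the class in view, the estimate of the barrier in the conductor-like model of toluene is the value in the gas phase plus 1.2 kcal/mol; the margin that goes with the estimate is 0.7 kcal/mol, the span's greatest distance from the median; what the margin covers is the shift's spread among the counted steps, not a model's error; more than half of the median shift is margin here (0.7 kcal/mol of 1.2 kcal/mol): the direction carries to a further step, the size much less so. Carried out on this step, the rule gives 15.5 kcal/mol plus 1.2 kcal/mol, that is 16.7 kcal/mol; the barrier computed in the conductor-like model of toluene is 17.9 kcal/mol; the two lie 1.2 kcal/mol apart, outside the margin; the barrier in the gas phase, left as it is, lies 2.4 kcal/mol from the value computed in the conductor-like model of toluene.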